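`C[C@@H:1]1[C:8](=O)[CH:5]=[C:6]1C1OCCO1`

Look at the drawing with me and start with the groups: C1 bears a methyl group and one hydrogen, C6 bears a dioxolane ring through that ring's acetal carbon, C5 bears one hydrogen, and C8 bears the carbonyl oxygen: `C[C@@H:1]1[C:8](=O)[CH:5]=[C:6]1C1OCCO1>>C/[CH:1]=[C:6](\C1OCCO1)[CH:5]=[C:8]=O`. As drawn, from left to right, this step is an electrocyclic ring opening of a cyclobutenone to a vinylketene.

What is the reactant? It is the cyclobutenone whose ring runs from C1 through C8 and C5 to C6 and closes back on C1, with a stereocentre at C1. What is the product? It is a vinylketene, with a carbon chain running from C1 through C6 and C5 to C8, and the oxygen on C8 at its end. Which bond is gone? C8-C1 breaks. Is any pair of atoms newly bonded? No, you get new double bonds between atoms that were already joined: C6-C1 rises to a double bond and C8-C5 rises to a double bond, while C5-C6 drops to a single bond. What becomes of the stereocentre? It is gone: C1 is now an alkene carbon, drawn with its methyl group cis to the dioxolane ring across C6-C1. And C8? It now carries two double bonds, one to C5 and one to oxygen.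

By reaction energy is meant the difference between the reactant and the product, each at its lowest located minimum; the geometries come from B3LYP-D3(BJ)/def2-SVP and stay the same at both levels; the comparison is of electronic energies in the gas phase. This step's reaction energy reads -5.0 kcal/mol at M06-2X/def2-TZVP and -2.5 kcal/mol at ωB97M-V/def2-TZVP: a shift of +2.5 kcal/mol. Within the class, over 919 counted steps, the median shift is +2.5 kcal/mol, with eight of ten between +2.0 kcal/mol and +3.1 kcal/mol; this step, one of those counted, lies inside that span. For a further step in this class, its reaction energy at M06-2X/def2-TZVP plus 2.5 kcal/mol stands for the one at ωB97M-V/def2-TZVP, usually to within 0.6 kcal/mol, that span's farthest reach from its median; such a margin covers the move from one level to the other and says nothing of the error left at the second. On this step -5.0 kcal/mol plus 2.5 kcal/mol gives -2.5 kcal/mol, which is the value computed at ωB97M-V/def2-TZVP to the tenth.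

How often such an estimate holds was counted on some computed cases of the class; for further cases it may hold less often.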